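Note to self, groups at the reacting atoms straight from the drawing: `O=[C:8]=[CH:6]Cl.CC(C)C=[C:9]=[O:3]>>CC(C)/C=[C:9]1/[C@H:6](Cl)[C:8](=O)[O:3]1`. In the chlorine-bearing ketene, `O=[C:8]=[CH:6]Cl`, C6 carries one chlorine and one hydrogen and is double-bonded to C8. C8 sits in the middle of the ketene unit, with C6 on one side and an unlabelled carbonyl oxygen on the other, and it has no substituent of its own. In the other ketene, `CC(C)C=[C:9]=[O:3]`, C9 is the middle atom, with O3 on one side and an unlabelled carbon on the other. That unlabelled carbon carries one hydrogen and an isopropyl group, which puts the branch right next to the reacting atom C9. O3 is a plain ketene oxygen, bonded to C9 alone.

As drawn, from left to right, this step is a [2+2] cycloaddition of two ketenes to a 4-alkylidene beta-lactone (the diketene type).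

Now my own account of the bonds. The product, `CC(C)/C=[C:9]1/[C@H:6](Cl)[C:8](=O)[O:3]1`, has a four-membered ring made of three carbons and one oxygen. Going round that ring, the atoms are C9, C6, C8 and O3. Each ketene hands over two of them: C6 and C8 from the chlorine-bearing one, C9 and O3 from the isopropyl-bearing one. C6-C9 forms, joining the chlorine-bearing carbon to the middle carbon of the other ketene. C8-O3 forms, joining the middle carbon of the chlorine-bearing ketene to the oxygen of the other. C6-C8 drops to a single bond. C9-O3 drops to a single bond.

Then the inventory of what stays. C8 keeps its carbonyl oxygen and now also holds O3, which gives the ring ester unit of the lactone. O3 ends up between C8 and C9. C9 keeps its double bond to the isopropyl-bearing carbon, and that double bond now stands outside the ring as the alkylidene of the class name. The drawing gives it a defined geometry. C6 ends up as a ring carbon with four different neighbours: chlorine, hydrogen, C8 and C9. It is drawn with a defined configuration.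

What to pull from the path: how high is the saddle point, and how far have C6-C9 and C8-O3 come there?

Counted from the complex of the two partners, the energies are electronic, at B3LYP-D3(BJ)/def2-SVP in the gas phase; how far a bond has come is measured by the share made of its change in Wiberg bond order from end to end of the path. The barrier comes to 21.4 kcal/mol, the reaction energy to -28.6 kcal/mol. At the saddle point C6-C9 measures 1.83 Å (bond order 0.51) and C8-O3 measures 2.44 Å (bond order 0.12). 32%: so far, on the mean, the two forming bonds have come at the saddle point; over 251 steps of the class, computed alike, the median is 33%, and the middle eight tenths run from 26% to 44%: this step lies inside that span. Cut in two at their median reaction energy, -30.8 kcal/mol, these steps part so: the more downhill half has its saddle points at a median of 28%, the other half at 39%: in this class the bonds have come less far at the saddle points of the more downhill steps; this step is of the less downhill half. Three classes computed alike, in the order of their median reaction energies, each with that median and with the median of how far the bonds have come at its saddle points: 120 steps of the kind an epoxidation of an alkene by a peracid (the Prilezhaev reaction): -52.6 kcal/mol, 28%; this step's own class, 251 steps: -30.8 kcal/mol, 33%; 382 steps of the kind an azide-tetrazole ring closure: +0.9 kcal/mol, 36%. Of every 100 steps of this step's class 97 have the bond in C6-C9's place further along at the saddle point, 0 the one in C8-O3's place, and in 3 the two are level or no call can be made; in this step C6-C9 is the further along. At the more reliable ωB97M-V/def2-TZVP the median reaction energy for the azide-tetrazole ring closure would be about -5 kcal/mol in place of +0.9 kcal/mol, so over half of the steps counted for it are downhill, not uphill.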